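The question is what the barrier of the step below amounts to, and which different numbers can carry that name for one and the same saddle point.

The drawing is `C[S@@+:1]([CH2:2][CH:5]=[CH2:7])[CH-:6]C=O>>C[S:1][C@@H:6](C=O)[CH2:7][CH:5]=[CH2:2]`. S1 carries a formal positive charge and three carbon groups: a methyl group, the allyl chain running C2, C5, C7, and C6. C6 carries the formal negative charge and stands next to an aldehyde group. C7 is the terminal alkene carbon of the chain. In the product, S1 keeps the methyl group and C6, and the chain now hangs on C6 through C7. Reading the two sides against each other, C7-C6 forms and C2-S1 breaks. C5-C2 rises to a double bond, and C7-C5 drops to a single bond.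

The step drawn here, read from left to right, is a [2,3]-sigmatropic rearrangement of an allylic sulfonium or ammonium ylide.

Four questions stay open. How high is the saddle point? How does that height move from one kind of energy to the next? From which point does the count start? And where does the step lead?

The height needs a convention, and here it is this: energies are given in electronic energy at ωB97M-V/def2-TZVP//B3LYP-D3(BJ)/def2-SVP in the gas phase and a barrier is counted from the reactant at its lowest located minimum, unless something else is named. Bare electronic energy is the natural start, and it gives the step a 19.1 kcal/mol barrier at ωB97M-V/def2-TZVP//B3LYP-D3(BJ)/def2-SVP in the gas phase, in electronic energy, above the reactant at its lowest located minimum.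

The next term is zero-point energy. Zero-point energy is the vibrational energy that a molecule retains in its lowest vibrational state. With that term, the step shows a 17.9 kcal/mol barrier at ωB97M-V/def2-TZVP//B3LYP-D3(BJ)/def2-SVP in the gas phase, in electronic energy with zero-point energy, above the reactant at its lowest located minimum. Enthalpy brings a 17.7 kcal/mol barrier at ωB97M-V/def2-TZVP//B3LYP-D3(BJ)/def2-SVP in the gas phase, in enthalpy, above the reactant at its lowest located minimum. Free energy comes next, and the saddle point carries an 18.2 kcal/mol barrier at ωB97M-V/def2-TZVP//B3LYP-D3(BJ)/def2-SVP in the gas phase, in free energy (harmonic, 1 atm), above the reactant at its lowest located minimum. Turning to the treatment of low modes, the calculation returns an 18.0 kcal/mol barrier at ωB97M-V/def2-TZVP//B3LYP-D3(BJ)/def2-SVP in the gas phase, in free energy (low modes after Grimme, 1 atm), above the reactant at its lowest located minimum. The standard state comes last: the step carries an 18.2 kcal/mol barrier at ωB97M-V/def2-TZVP//B3LYP-D3(BJ)/def2-SVP in the gas phase, in free energy (harmonic, 1 M), above the reactant at its lowest located minimum, and also an 18.0 kcal/mol barrier at ωB97M-V/def2-TZVP//B3LYP-D3(BJ)/def2-SVP in the gas phase, in free energy (low modes after Grimme, 1 M), above the reactant at its lowest located minimum.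

Every figure so far starts from the reactant at its lowest located minimum. The reactant end of the path is a minimum of its own. The count from that second starting point yields an 11.9 kcal/mol barrier at ωB97M-V/def2-TZVP//B3LYP-D3(BJ)/def2-SVP in the gas phase, in electronic energy, above the minimum at the reactant end of the path.

That leaves the destination of the step. The step has a reaction energy of -35.9 kcal/mol at B3LYP-D3(BJ)/def2-SVP in the gas phase, in electronic energy, between the minima at the two ends of the path. The step also has a reaction energy of -33.9 kcal/mol at ωB97M-V/def2-TZVP//B3LYP-D3(BJ)/def2-SVP in the gas phase, in electronic energy, between the minima at the two ends of the path.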